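Bonds to keep straight in `N#CC[C:2]([CH:9]=[CH2:6])=[N+:8]=[N-:7]>>N#CC[C:2]1=[CH:9][CH2:6][N:7]=[N:8]1`: C6-N7 forms, C9-C2 rises to a double bond, and C6-C9 and C2-N8 each drop to a single bond. Nothing is drawn as breaking outright. N8-N7 is drawn as a double bond on both sides, so the drawing alone says nothing about what happens to it. Reading the atoms along the chain: C6 is the methylene end of the vinyl group, C9 joins it to C2, C2 carries N8, and N7 is the terminal nitrogen. Linking N7 back to C6 closes a five-membered ring of C2, C9, C6, N7 and N8. The formal charges on N8 and N7 are gone in the product, and the cyanomethyl group stays on C2 on both sides.

As drawn, from left to right, this step is a 1,5-electrocyclisation of a vinyldiazo compound to a 3H-pyrazole.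

Note for later: the saddle point and the minima on both sides were optimised at B3LYP-D3(BJ)/def2-SVP, and every other level here is a single point on those structures. How high is the barrier to closing C6-N7 at that level? How far does that number differ at the other levels? And what happens to the reaction energy?

For everything below, energies are given in electronic energy at B3LYP-D3(BJ)/def2-SVP in the gas phase, unless something else is named, and a barrier is counted from the reactant at its lowest located minimum.

Shifts come ahead of the barriers. The next level keeps the basis set and changes the functional. Going from B3LYP-D3(BJ)/def2-SVP to PBE0-D3(BJ)/def2-SVP//B3LYP-D3(BJ)/def2-SVP, in electronic energy in the gas phase, moves the barrier, counted from the reactant at its lowest located minimum, by 0.1 kcal/mol, which counts as about the same. A second functional comes next, still on that basis set. Going from B3LYP-D3(BJ)/def2-SVP to ωB97X-D/def2-SVP//B3LYP-D3(BJ)/def2-SVP, in electronic energy in the gas phase, raises the barrier, counted from the reactant at its lowest located minimum, by 1.4 kcal/mol. Then that second functional goes onto a different basis set. Going from B3LYP-D3(BJ)/def2-SVP to ωB97X-D/6-311+G(d,p)//B3LYP-D3(BJ)/def2-SVP, in electronic energy in the gas phase, moves the barrier, counted from the reactant at its lowest located minimum, by 0.7 kcal/mol, which counts as about the same.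

Now the barriers themselves, in the same order of levels. Closing the ring costs a barrier in electronic energy above the reactant at its lowest located minimum at B3LYP-D3(BJ)/def2-SVP in the gas phase that comes to 25.5 kcal/mol. Next in line stands a barrier in electronic energy above the reactant at its lowest located minimum at PBE0-D3(BJ)/def2-SVP//B3LYP-D3(BJ)/def2-SVP in the gas phase that comes to 25.3 kcal/mol. After it comes a barrier in electronic energy above the reactant at its lowest located minimum at ωB97X-D/def2-SVP//B3LYP-D3(BJ)/def2-SVP in the gas phase that comes to 26.9 kcal/mol. The list ends with a barrier in electronic energy above the reactant at its lowest located minimum at ωB97X-D/6-311+G(d,p)//B3LYP-D3(BJ)/def2-SVP in the gas phase that comes to 26.2 kcal/mol.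

Reaction energies get their own entry, taken in that order again. Going from the open chain to the ring, the step has a -9.1 kcal/mol reaction energy in electronic energy between the separate, relaxed molecules of the two sides at B3LYP-D3(BJ)/def2-SVP in the gas phase. Next in line stands a -14.1 kcal/mol reaction energy in electronic energy between the separate, relaxed molecules of the two sides at PBE0-D3(BJ)/def2-SVP//B3LYP-D3(BJ)/def2-SVP in the gas phase. After it comes a -14.9 kcal/mol reaction energy in electronic energy between the separate, relaxed molecules of the two sides at ωB97X-D/def2-SVP//B3LYP-D3(BJ)/def2-SVP in the gas phase. The list ends with a -16.1 kcal/mol reaction energy in electronic energy between the separate, relaxed molecules of the two sides at ωB97X-D/6-311+G(d,p)//B3LYP-D3(BJ)/def2-SVP in the gas phase.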